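Read the drawing with me, and start from what sits at the named atoms: `CN(C)C(=O)[C@@:6]1([Se@@:1](C)=[O:3])CCC[CH2:8]1>>CN(C)C(=O)[C:6]1=[CH:8]CCC1.C[Se:1][OH:3]`. As drawn, from left to right, this step is a selenoxide syn elimination. What sits on C6? Four partners: Se1, the carbonyl carbon of a dimethylamide group, and two ring carbons, one of which is C8. The ring has five carbons, all saturated on the left. What does Se1 carry besides C6? A methyl group and O3, the oxygen drawn with a double bond to selenium. And C8? It is a ring methylene right next to C6, and H8 is one of its two hydrogens. Now, which bonds change? H8 passes from C8 to O3: H8-C8 breaks and H8-O3 forms. C6-Se1 breaks in the same step, and C8-C6 rises to a double bond. What stands on the right? Two molecules: a cyclopentene bearing the amide, and a small selenium compound in which Se1 bears the methyl group and O3, now by a single bond, while O3 bears the former H8. C6 and Se1 carry stereo marks on the left and none on the right. One level serves throughout, B3LYP-D3(BJ)/def2-SVP, and the energies are electronic; the structures are the gas-phase ones throughout, and a solvent model is laid on them in single-point calculations; each barrier stands above the reactant at its lowest located minimum. This step's barrier stands at 25.2 kcal/mol in the gas phase and at 25.4 kcal/mol in a conductor-like polarizable continuum model of acetonitrile; that makes a shift of +0.2 kcal/mol. Across the 134 steps counted in this class, eight of ten shifts lie from +0.8 kcal/mol to +3.0 kcal/mol, around a median of +2.1 kcal/mol; this step is one of the counted; it lies below that span. Turning to a further step of this class, the barrier in the gas phase plus 2.1 kcal/mol serves as the estimate of the one in the conductor-like model of acetonitrile; that estimate has a margin of 1.3 kcal/mol, the span's greatest distance from the median; the margin is as wide as the shift scatters in the class and says nothing of a model's accuracy; with 1.3 kcal/mol of margin on 2.1 kcal/mol, eight cases of ten share the sign of the shift, while its size runs from +0.8 kcal/mol to +3.0 kcal/mol. Worked through for this step, 25.2 kcal/mol plus 2.1 kcal/mol equals 27.3 kcal/mol; in the conductor-like model of acetonitrile the calculation finds 25.4 kcal/mol, so that 1.9 kcal/mol lies between the two, outside the margin; the barrier in the gas phase, left as it is, lies 0.2 kcal/mol from the value computed in the conductor-like model of acetonitrile: nearer than the rule's estimate.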